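What bonds are made and broken in `C[N:8]1[C:6](=O)[CH2:3][C@H:4]1c1cccc(F)c1>>C[N:8]=[C:6]=O.Fc1cccc([CH:4]=[CH2:3])c1`, and what is each molecule on its two sides? Two bonds break, C3-C6 and C4-N8, while C3-C4 rises to a double bond and N8-C6 rises to a double bond. The step drawn here, read from left to right, is a [2+2] cycloreversion of a beta-lactam to an alkene and an isocyanate.

The reactant, `C[N:8]1[C:6](=O)[CH2:3][C@H:4]1c1cccc(F)c1`, is a four-membered cyclic amide. The bond C3-C6 joins a methylene carbon to the carbonyl carbon, and the bond C4-N8 joins the benzylic carbon to the amide nitrogen. These two bonds lie opposite each other in the ring, which divides its atoms into the pair C3 and C4 and the pair N8 and C6. N8 carries a methyl group, and C4 carries a meta-fluorophenyl group and is the one stereocentre of the reactant.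

The product side holds two molecules. Methyl isocyanate, `C[N:8]=[C:6]=O`, contains the pair N8 and C6, and C6 is now doubly bonded to both its nitrogen and its oxygen. The alkene meta-fluorostyrene, `[CH2:3]=[CH:4]c1cccc(F)c1`, contains the pair C3 and C4, with C3 as the terminal methylene end. C4 is a stereocentre in the reactant and an alkene carbon in the product.

The geometries, the harmonic frequencies and the energies all come from one level, B3LYP-D3(BJ)/def2-SVP in the gas phase; both reaction energies are differences between the separate, relaxed molecules of the two sides, product side less reactant side; the class is one in which one molecule becomes two; 298.15 K, every species an ideal gas at 1 atm. This step has an electronic reaction energy of 17.6 kcal/mol; in free energy it stands at 0.6 kcal/mol: a correction of -17.0 kcal/mol. -14.5 kcal/mol is the entropy term by itself: splitting one molecule into two trades vibration for translation and rotation; beside the entropy term stands -2.5 kcal/mol of zero-point energy and thermal enthalpy. Whatever the class, over 8,144 computed steps in which one molecule becomes two, the largest with 24 non-hydrogen atoms, the middle one of the corrections is -15.1 kcal/mol; four in five stay between -17.1 kcal/mol and -13.3 kcal/mol; where no class is known, take 15.1 kcal/mol off the electronic reaction energy and keep a margin of 2.0 kcal/mol. That margin comes from the steps counted, most of which lose a small molecule, and does not hold for every class: many steps that split a molecule take off about 18 kcal/mol. In this one class 46 steps are counted: median correction -16.8 kcal/mol, four fifths of them between -17.9 kcal/mol and -16.2 kcal/mol; the step told here stands inside that range. With the class known, take 16.8 kcal/mol off a further step's electronic reaction energy to get the one in free energy, with a margin of 1.1 kcal/mol (how far that range reaches from its median); a margin here is on the correction alone, not on the reaction energy's own accuracy. On this step, by the count of molecules alone, 17.6 kcal/mol less 15.1 kcal/mol gives 2.5 kcal/mol, 1.9 kcal/mol from the computed 0.6 kcal/mol: inside the count's margin of 2.0 kcal/mol. With the class's median instead, 17.6 kcal/mol less 16.8 kcal/mol makes 0.8 kcal/mol, 0.2 kcal/mol away from the computed 0.6 kcal/mol, inside the class's margin of 1.1 kcal/mol; on this step the class's rule is the closer of the two.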